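In `O=[S@@:1](Cc1ccccc1)[O:9][CH2:7][CH:3]=[CH2:6]>>O=[S@:1](Cc1ccccc1)([CH2:6][CH:3]=[CH2:7])=[O:9]` the bond to be made is C6-S1 and the bond to be broken is C7-O9. The step drawn here, read from left to right, is a [2,3] rearrangement of an allyl sulfinate to an allyl sulfone. The reactant is an ester of a sulfinic acid: S1 carries a doubly bonded oxygen, a benzyl group attached through its methylene carbon, and O9. S1 is drawn with a defined configuration. O9 carries the allyl group at its methylene carbon C7, and that group runs on through the methine carbon C3 to the terminal methylene carbon C6, with C3 and C6 joined by the double bond. In the product S1 bears two doubly bonded oxygens, the benzyl group and C6. The C6-C3 bond drops to a single bond, while C3-C7 and O9-S1 each rise to a double bond. C7 becomes the terminal methylene carbon of the allyl group, and C6 is its methylene carbon on sulfur. At the saddle point the reacting atoms S1, O9, C7, C3 and C6 form a ring of five atoms. The zero of every barrier is the reactant at its lowest located minimum; the structures are the gas-phase ones throughout, and a solvent model is laid on them in single-point calculations; the level is B3LYP-D3(BJ)/def2-SVP throughout, and the kind of energy is electronic. For this step a barrier of 30.9 kcal/mol in a conductor-like polarizable continuum model of acetonitrile stands beside one of 31.3 kcal/mol in the SMD (solvation model based on density) continuum model of acetonitrile: a change of +0.4 kcal/mol. Taking the 96 counted steps of the class together, a median shift of +0.5 kcal/mol is found, and a span of +0.3 kcal/mol to +0.9 kcal/mol for eight of ten; this step belongs to those counted and lies within that span. Turning to a further step of this class, add 0.5 kcal/mol to its barrier in the conductor-like model of acetonitrile to estimate the one in the SMD model of acetonitrile, the margin being 0.4 kcal/mol, the farthest that the span runs from its median; the margin tells how well the one model's barrier can stand in for the other's, nothing on either model's accuracy; the margin of this class is larger than half of its median shift (0.4 kcal/mol against 0.5 kcal/mol): in eight of ten counted steps the barrier shifts the same way, by +0.3 kcal/mol at one end and +0.9 kcal/mol at the other. On the present step 30.9 kcal/mol plus 0.5 kcal/mol comes out at 31.4 kcal/mol; computed in the SMD model of acetonitrile, the barrier is 31.3 kcal/mol, a distance of 0.1 kcal/mol, inside the margin; had nothing been added, 0.4 kcal/mol would lie between the two.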